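I start with the bonds to be made and broken, and I read them off the scheme: `O=c1o[cH:2][cH:9][cH:1][cH:3]1.COC(=O)[C:5]#[C:4]C(F)(F)F>>COC(=O)[C:5]1=[C:4](C(F)(F)F)[C@H:2]2OC(=O)[C@@H:3]1[CH:1]=[CH:9]2`. The step drawn here, read from left to right, is a Diels-Alder reaction of a 2-pyrone with an alkyne. Two bonds have to be made, C3-C5 and C2-C4. No bond has to be broken outright: nothing leaves in this step, and every atom of both molecules ends up in the one product. The other changes are changes of bond order. C5-C4 starts as a triple bond and drops to a double bond. In the pyrone ring, C3-C1 and C9-C2 drop to single bonds, and C1-C9 rises to a double bond.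

The pyrone is a six-membered ring of five carbons and one oxygen. Going round it from the carbonyl carbon, the ring oxygen comes next, then C2, C9, C1 and C3, and C3 is bonded back to the carbonyl carbon. Each of these four labelled carbons carries one hydrogen. The two reacting ends of the ring differ: C2 carries the ring oxygen, C3 the carbonyl carbon. The alkyne has two different ends as well: C5 carries the methyl ester group, C4 the trifluoromethyl group, and neither carries a hydrogen. As drawn, the ester end C5 pairs with C3, and the trifluoromethyl end C4 pairs with C2.

The product is a bridged bicycle with a new six-membered carbon ring running through C2, C4, C5, C3, C1 and C9. C2 and C3 are the bridgeheads, joined by three bridges of two atoms each: C4 and C5, C9 and C1, and the ring oxygen with the carbonyl carbon.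

Geometries from B3LYP-D3(BJ)/def2-SVP; on them electronic energies in the gas phase, barriers from the separated molecules. -10.5 kcal/mol: by so much this step's barrier moves from B3LYP/def2-SVP, 22.0 kcal/mol, to B3LYP-D3(BJ)/def2-SVP, 11.5 kcal/mol. The class's own record, 163 steps computed alike: a median move of -9.9 kcal/mol, eight of ten from -11.0 kcal/mol to -8.7 kcal/mol: this step lies inside that span. What to allow for on a next step of this class computed alike: 1.2 kcal/mol around the barrier at B3LYP/def2-SVP with the class's median added, as in eight of ten or more of these steps. For this step the sum is 12.1 kcal/mol and the barrier at B3LYP-D3(BJ)/def2-SVP 11.5 kcal/mol: 0.6 kcal/mol apart, within the allowance; with nothing added the two barriers lie 10.5 kcal/mol apart; this step is one of the 163 steps counted.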